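How high is the barrier for `CO/[CH:4]=[CH:2]/[CH:7]=[O:1].Clc1ccc([CH:3]=[CH2:9])cc1>>CO[C@H:4]1[CH:2]=[CH:7][O:1][C@@H:3](c2ccc(Cl)cc2)[CH2:9]1`, and what does its transition state look like?

Seeing only the structures, the forecaster thought of the conjugated aldehyde as the four-atom component with O1 and C4 as its ends. The forecaster pictured the vinyl group of the chlorostyrene as the two-atom partner with C3 and C9 as its ends.

As drawn, from left to right, this step is a hetero-Diels-Alder reaction of a heterodiene with an alkene. Partner A is `CO/[CH:4]=[CH:2]/[CH:7]=[O:1]`, which bears O1, C2, C4 and C7, and partner B is `[CH2:9]=[CH:3]c1ccc(Cl)cc1`, which bears C3 and C9.

Read the drawing with me. Two new bonds close the six-membered ring of the product: C4-C9 forms and O1-C3 forms. Around that ring C2-C7 rises to a double bond, C4-C2 drops to a single bond, C7-O1 drops to a single bond and C9-C3 drops to a single bond. The methoxy group stays on C4, and the chlorinated aryl ring stays on C3.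

Now let us follow the forecaster's reasoning a little further. The forecaster expected C3 to be the centre best able to carry positive charge because it bears the aryl ring. The forecaster reasoned that C4-C9 should therefore run well ahead and that O1-C3 should lag far behind. The forecaster judged that the methoxy group on C4 would work against the polarity of the reaction and raise the barrier somewhat. The remote chlorine was thought to nudge the barrier up a little more. The forecaster guessed one figure for the barrier above the complex of the two partners. The forecaster expected a short distance for C4-C9 and a long one for O1-C3. The forecaster concluded that the transition state would be central overall since one bond would have come a good part of its way and the other would have barely begun.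

Now to the calculation, with geometry coming ahead of energy. Look at the forming bonds one at a time. For C4-C9 the calculation has a C4-C9 distance of 1.54 Å at the product end of the path and a C4-C9 distance of 1.88 Å at the transition state. The forecast of 2.10 Å for C4-C9 came out 0.22 Å too long. The carbon-oxygen bond O1-C3 shows an O1-C3 distance of 1.43 Å at the product end of the path and an O1-C3 distance of 2.24 Å at the transition state. The forecast of 2.50 Å for O1-C3 came out 0.26 Å too long.

How far have these bonds come? For that question, the charges are IAO charges and the bond orders are of Wiberg's kind, in the IAO basis, at B3LYP-D3(BJ)/def2-SVP. The two forming bonds stand at a bond order of 0.57 for C4-C9 at the transition state and a bond order of 0.24 for O1-C3. Counted as progress, C4-C9 has made 59% of its change in bond order, and O1-C3 has made 25% of its change in bond order. The two forming bonds have made 42% of their change in bond order on average. The calculation also reports a synchronicity of 0.60 at the transition state. The blind forecast that the transition state would be central holds: the transition state is central. As for the sequence, along the path C4-C9 changes before O1-C3, and the path runs in one stage.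

The bonds of the old framework are moving as well. Along the chain of partner A the calculation shows a bond order of 1.41 for C2-C7 at the transition state, a bond order of 1.24 for C4-C2 and a bond order of 1.50 for C7-O1. On partner B it shows a bond order of 1.35 for C9-C3.

One more thing to watch is where the charge goes. Between the partners, partner A has taken up 0.17 e of charge at the transition state, and partner B has given up 0.17 e of charge at the transition state. Next, the orbitals of the two molecules. Partner A has the HOMO of partner A at -6.7 eV at B3LYP-D3(BJ)/def2-SVP and the LUMO of partner A at -1.4 eV at B3LYP-D3(BJ)/def2-SVP. Partner B has the HOMO of partner B at -6.3 eV at B3LYP-D3(BJ)/def2-SVP and the LUMO of partner B at -1.4 eV at B3LYP-D3(BJ)/def2-SVP. Across the pair, the gap from the HOMO of partner A to the LUMO of partner B at B3LYP-D3(BJ)/def2-SVP, 5.4 eV, is larger than the gap from the HOMO of partner B to the LUMO of partner A at B3LYP-D3(BJ)/def2-SVP, 4.9 eV.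

Now we leave geometry and turn to energy. Here unless something else is named, an energy here is an electronic energy at ωB97M-V/def2-TZVP on geometries from B3LYP-D3(BJ)/def2-SVP in the gas phase and a barrier is counted from the complex of the two partners. Start with the cost of getting the two molecules into shape. The electronic distortion energy of partner B at B3LYP-D3(BJ)/def2-SVP in the gas phase, 12.6 kcal/mol, is smaller than that of partner A, 23.0 kcal/mol. Once distorted, the two meet with an electronic interaction energy of -17.0 kcal/mol between the two distorted partners at the transition state at B3LYP-D3(BJ)/def2-SVP in the gas phase. Over the whole step the calculation gives a -15.7 kcal/mol reaction energy at ωB97M-V/def2-TZVP//B3LYP-D3(BJ)/def2-SVP in the gas phase, in electronic energy, between the minima at the two ends of the path.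

And the climb itself, which was your question? Level after level on the same structures (the saddle point and the minima on both sides, from B3LYP-D3(BJ)/def2-SVP), the barrier in electronic energy above the complex of the two partners in the gas phase reads 27.3 kcal/mol at B3LYP-D3(BJ)/def2-SVP, 28.2 kcal/mol at M06-2X/6-31G(d), 24.0 kcal/mol at PBE0-D3(BJ)/def2-SVP, 30.2 kcal/mol at ωB97X-D/def2-SVP and 30.7 kcal/mol at ωB97M-V/def2-TZVP. The blind forecast of 24.0 kcal/mol for the barrier in electronic energy above the complex of the two partners at ωB97M-V/def2-TZVP//B3LYP-D3(BJ)/def2-SVP in the gas phase came out 6.7 kcal/mol too low.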